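`C=C[N:3]=[CH2:9].C=[C:7](C)[C:5]#N`

C5-C9, C7-N3, C7-C5 and C9-N3 are the bonds to look at in `C=C[N:3]=[CH2:9].C=[C:7](C)[C:5]#N>>C=C[N:3]([CH2:9][C:5]#N)[C:7](=C)C`. What changes in this step is this: a carbon-carbon bond forms, a carbon-nitrogen bond forms, a carbon-carbon bond breaks and a carbon-nitrogen double bond becomes a single bond; the class of this step holds steps that start from two molecules, taken from a public data set and computed anew, that share one pattern of such changes with it. Of a structure only the changing bonds, and which of them have an atom in common, decide on membership; 10 non-hydrogen atoms is the largest member's size.

The left-hand molecule is an imine. N3 is double-bonded to C9, a methylene end with two hydrogens, and N3 also carries a vinyl group, which puts a chain of carbon, carbon, nitrogen and carbon with a double bond at each end. The right-hand molecule is a nitrile. C7 is an alkene carbon: it bears a methyl group, a terminal methylene joined by a double bond, and C5, the carbon of the cyano group. C5 is triple-bonded to its nitrogen and single-bonded to C7.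

C7-C5 breaks. C5-C9 forms and C7-N3 forms, and C9-N3 drops to a single bond. At the saddle point N3, C9, C5 and C7 form a ring of four atoms.

In the product N3 is an amine nitrogen bearing three carbons: the vinyl carbon, C9 and C7. C9 is a methylene between N3 and the cyano group, and C7 bears N3, the methyl group and the terminal methylene.

Electronic energies in the gas phase, barriers from the separated molecules; both levels on geometries from B3LYP-D3(BJ)/def2-SVP. From B3LYP-D3(BJ)/def2-SVP to ωB97M-V/def2-TZVP this step's barrier goes from 59.0 kcal/mol to 61.9 kcal/mol: by +2.9 kcal/mol. The class's own record, 44 steps computed alike: a median move of +5.5 kcal/mol, eight of ten from +3.4 kcal/mol to +7.5 kcal/mol: this step lies under the lower end of that span. For a next step computed alike expect the barrier at ωB97M-V/def2-TZVP within 2.1 kcal/mol of its barrier at B3LYP-D3(BJ)/def2-SVP plus the class's median: of the steps counted, eight of ten or more bear that out. With nothing added this step's barriers at B3LYP-D3(BJ)/def2-SVP and at ωB97M-V/def2-TZVP lie 2.9 kcal/mol apart; with the median added the sum reads 64.5 kcal/mol and misses by 2.6 kcal/mol: outside the allowance. The 44 steps counted include this step.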